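Start with what the forecaster had on the desk: the structures, the bonds that change, the level, the medium and the question. It had no number of the calculation. You can take the same seat, so look at the drawing it saw: `c1ccc([N+:9](=[CH2:8])[O-:4])cc1.Clc1ccc([C:1]#[CH:6])cc1>>Clc1ccc([C:1]2=[CH:6][CH2:8][N:9](c3ccccc3)[O:4]2)cc1`.

The step drawn here, read from left to right, is a 1,3-dipolar cycloaddition of a nitrone to an alkyne.

Partner A is `[CH2:8]=[N+:9]([O-:4])c1ccccc1`, which bears O4, C8 and N9, and partner B is `[CH:6]#[C:1]c1ccc(Cl)cc1`, which bears C1 and C6.

Read the drawing with me. N9 carries a phenyl ring, a double bond to the methylene end C8, and a single bond to O4, which bears the negative formal charge. In the other molecule C1 carries the chlorophenyl ring and C6 is the terminal carbon with its hydrogen. C8-C6 forms and O4-C1 forms, so a ring of five atoms closes through C1, C6, C8, N9 and O4. C1 and C6 stay joined by a double bond in the product, and C8-N9 drops from a double to a single bond.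

What would you conclude from that alone? The forecaster reasoned that C8 would reach for the open terminal carbon C6. It reasoned that O4 would then close onto C1. The forecaster expected C8-C6 to be the shorter of the two bonds at the saddle point. Both should still stand away from their final lengths, so the saddle point should sit early on the path. And the height? The forecaster reasoned that partner B would be stiffer than an alkene and that partner A would lose its allyl-type conjugation; it judged the barrier from those two points.

Now turn to the calculation. The saddle point carries a single imaginary frequency of 379i cm-1, and its reacting atoms form a ring of five atoms. Along the path the bonds change in one stage.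

What about the new carbon-carbon contact? The optimised structure has C8-C6 measuring 2.17 Å at the transition state. The forecast of 2.20 Å for C8-C6 turned out 0.03 Å too long, which counts as a hit.

And the contact from oxygen to carbon? Here you find O4-C1 measuring 2.30 Å. The forecast of 2.42 Å for O4-C1 turned out 0.12 Å too long, which counts as a hit.

For scale, the path finishes with C8-C6 measuring 1.50 Å at the product end of the path and O4-C1 measuring 1.38 Å.

Lengths are one measure, and you need a second. Here, by bond order is meant the Wiberg bond order in the IAO basis, by charge the IAO charge, at B3LYP-D3(BJ)/def2-SVP. How far have the two new bonds come? The saddle point shows a bond order of 0.35 for C8-C6 at the transition state and a bond order of 0.22 for O4-C1. Inside the partners, the same point has a bond order of 1.37 for C8-N9, a bond order of 2.48 for C6-C1 and a bond order of 1.25 for N9-O4. C8-C6 stands at 34% of its change in bond order, and O4-C1 stands at 21% of its change in bond order. On average the two forming bonds stand at 28% of their change in bond order. The blind forecast that the transition state would be early holds: this is an early transition state.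

Which frontier orbitals do you look at? The gap from the HOMO of partner A to the LUMO of partner B at B3LYP-D3(BJ)/def2-SVP, 4.8 eV, and the gap from the HOMO of partner B to the LUMO of partner A at B3LYP-D3(BJ)/def2-SVP, 5.0 eV, are about the same. And which way does charge move? Partner A has given up 0.03 e of charge at the transition state, and partner B has taken up 0.03 e of charge at the transition state.

Now for the energies. The level is ωB97M-V/def2-TZVP//B3LYP-D3(BJ)/def2-SVP in the gas phase, the energies are given in free energy (harmonic, 1 atm) and a barrier is counted from the complex of the two partners, unless something else is named. The step as a whole comes with a reaction energy that comes to -42.9 kcal/mol between the minima at the two ends of the path, in free energy (harmonic, 1 atm) at ωB97M-V/def2-TZVP//B3LYP-D3(BJ)/def2-SVP in the gas phase. What does it cost to bend the partners into shape? The electronic distortion energy of partner A at B3LYP-D3(BJ)/def2-SVP in the gas phase, 8.6 kcal/mol, and that of partner B, 8.2 kcal/mol, are about the same. Set against that distortion is an electronic interaction energy of -13.2 kcal/mol between the two distorted partners at the transition state at B3LYP-D3(BJ)/def2-SVP in the gas phase.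

So how high is the climb? Level after level on the same structures (the saddle point and the minima on both sides, from B3LYP-D3(BJ)/def2-SVP), the barrier in free energy (harmonic, 1 atm) above the complex of the two partners in the gas phase reads 13.7 kcal/mol at B3LYP-D3(BJ)/def2-SVP, 13.1 kcal/mol at B3LYP/6-31G(d), 17.6 kcal/mol at M06-2X/def2-TZVP, 16.4 kcal/mol at ωB97X-D/def2-SVP and 16.7 kcal/mol at ωB97M-V/def2-TZVP. The blind forecast of 19.0 kcal/mol for the barrier in free energy (harmonic, 1 atm) above the complex of the two partners at ωB97M-V/def2-TZVP//B3LYP-D3(BJ)/def2-SVP in the gas phase turned out 2.3 kcal/mol too high.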